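Study note, the step as drawn: `Fc1cc(F)cc([C:6]([CH:5]=[C:4]=[O:3])=[O:10])c1.CO[C:8]#[CH:7]>>CO[c:8]1[o:10][c:6](-c2cc(F)cc(F)c2)[cH:5][c:4](=[O:3])[cH:7]1`.

On seeing these structures, the forecaster thought that the ketene carbon C4 should be the most electrophilic site, further drained by the neighbouring aryl ketone. It reasoned that the methoxy group should push electron density onto the terminal alkyne carbon C7, so C7 should be the nucleophilic end. The forecaster expected C4-C7 to be the tighter of the two forming contacts at the transition state. The forecaster reasoned that C8 would be stabilised by the methoxy group and that O10 would act as an ordinary carbonyl oxygen; it concluded that O10-C8 could stay long there. The forecaster expected a reactive ketene and an alkyne polarised the complementary way to combine readily. It reasoned that the ring product should make the step strongly exergonic, which would put the transition state early. It assumed that the entropic cost of bringing two molecules together would sit on top of the electronic barrier.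

As drawn, from left to right, this step is a [4+2] cycloaddition of an alpha-oxoketene with an alkyne to a 4H-pyran-4-one.

Partner A is `[O:3]=[C:4]=[CH:5][C:6](=[O:10])c1cc(F)cc(F)c1`, which bears O3, C4, C5, C6 and O10, and partner B is `[CH:7]#[C:8]OC`, which bears C7 and C8.

Reading the drawing: O10-C8 forms and C4-C7 forms. The product has a six-membered ring. The methoxy group stays on C8, the difluorophenyl ring stays on C6, and O3 stays on C4 as the ring carbonyl. In the drawn product C6-C5 gains double-bond character. O10-C6 drops to a single bond, and so does C5-C4, while C8-C7 drops from a triple to a double bond.

Start with the geometry. How tight is the saddle point? The optimised structure has C4-C7 at 2.14 Å at the transition state. The forecast of 2.10 Å for C4-C7 is 0.04 Å shorter than the calculated value and counts as a hit. The other new contact comes out with O10-C8 at 2.66 Å. The forecast of 2.70 Å for O10-C8 is 0.04 Å longer than the calculated value and counts as a hit. With the ring closed, the two new bonds stand at C4-C7 at 1.46 Å at the product end of the path and O10-C8 at 1.35 Å.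

Next, how far have the bonds moved? Charges are IAO charges and bond orders are Wiberg bond orders in the IAO basis, at B3LYP-D3(BJ)/def2-SVP. The saddle point carries C4-C7 with a bond order of 0.28 at the transition state and O10-C8 with a bond order of 0.02. Inside partner A the same structure has C6-C5 with a bond order of 1.17, C5-C4 with a bond order of 1.47 and O3-C4 with a bond order of 1.97. Partner B contributes C8-C7 with a bond order of 2.42. As progress, C4-C7 stands at 25% of its change in bond order, and O10-C8 stands at 2% of its change in bond order. The two forming bonds have made 14% of their change in bond order on average, with a synchronicity of 0.14 at the transition state. The blind forecast that the transition state would be early holds: this is an early transition state.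

On the sequence, along the path C4-C7 changes before O10-C8. The path has a single stage.

What about the frontier orbitals? Partner B has the HOMO of partner B at -6.6 eV at B3LYP-D3(BJ)/def2-SVP, and partner A has the LUMO of partner A at -2.2 eV at B3LYP-D3(BJ)/def2-SVP. The gap from the HOMO of partner A to the LUMO of partner B at B3LYP-D3(BJ)/def2-SVP, 8.6 eV, is larger than the gap from the HOMO of partner B to the LUMO of partner A at B3LYP-D3(BJ)/def2-SVP, 4.4 eV.

Energies now, with the convention for all of them stated once: the level is ωB97M-V/def2-TZVP//B3LYP-D3(BJ)/def2-SVP in the gas phase and the energies are given in free energy (harmonic, 1 atm), unless something else is named; a barrier is counted from the separated molecules. What does each partner pay in shape? The electronic distortion energy of partner A at B3LYP-D3(BJ)/def2-SVP in the gas phase, 15.1 kcal/mol, is larger than that of partner B, 5.2 kcal/mol. Next comes an electronic interaction energy of -17.7 kcal/mol between the two distorted partners at the transition state at B3LYP-D3(BJ)/def2-SVP in the gas phase.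

End to end, the step carries a -51.1 kcal/mol reaction energy in free energy (harmonic, 1 atm) between the separate, relaxed molecules of the two sides at ωB97M-V/def2-TZVP//B3LYP-D3(BJ)/def2-SVP in the gas phase.

Last question: how high is the climb? On the bare electronic surface the saddle point stands at a 2.5 kcal/mol barrier in electronic energy above the separated molecules at B3LYP-D3(BJ)/def2-SVP in the gas phase. With the saddle point and the minima on both sides kept as optimised at B3LYP-D3(BJ)/def2-SVP, the barrier in free energy (harmonic, 1 atm) above the separated molecules in the gas phase comes to 15.1 kcal/mol at B3LYP-D3(BJ)/def2-SVP, 15.0 kcal/mol at PBE0-D3(BJ)/def2-SVP, 21.1 kcal/mol at ωB97X-D/6-311+G(d,p), 22.3 kcal/mol at ωB97X-D/def2-TZVP and 21.5 kcal/mol at ωB97M-V/def2-TZVP. The blind forecast of 17.0 kcal/mol for the barrier in free energy (harmonic, 1 atm) above the separated molecules at ωB97M-V/def2-TZVP//B3LYP-D3(BJ)/def2-SVP in the gas phase lies 4.5 kcal/mol under the calculated value.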